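Look at the two molecules as drawn before you think about any energy. In the diazo ketone `CC(=O)[CH:9]=[N+:5]=[N-:4]`, C9 carries an acetyl group and one hydrogen, N5 stands in the middle, and N4 at the end carries nothing. In the alkyne `CC(C)(C)OC[C:6]#[CH:7]`, C6 carries the tert-butoxymethyl group and C7 carries one hydrogen.

What has to happen? C9 and N4 must each find a carbon of the triple bond, and a five-membered ring closes. You can pair them in two ways. In one, drawn as `CC(=O)[CH:9]=[N+:5]=[N-:4].CC(C)(C)OC[C:6]#[CH:7]>>CC(=O)[C@H:9]1[N:5]=[N:4][C:6](COC(C)(C)C)=[CH:7]1`, C9-C7 and N4-C6 form, and the tert-butoxymethyl group ends up on the ring carbon next to N4. This is the substituted carbon at nitrogen path. In the other, drawn as `CC(=O)[CH:9]=[N+:5]=[N-:4].CC(C)(C)OC[C:6]#[CH:7]>>CC(=O)[C@H:9]1[N:5]=[N:4][CH:7]=[C:6]1COC(C)(C)C`, C9-C6 and N4-C7 form, and the group ends up on the ring carbon next to C9. This is the substituted carbon at carbon path. Both paths also turn C9-N5 into a single bond and C6-C7 into a double bond.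

Which pairing would a forecaster pick from the structures alone? The forecaster reasoned that C9 would be the nucleophilic end of the dipole and N4 the electrophilic end. It reasoned that the accepting power of the alkyne would sit mainly on C7. The forecaster argued that C9 should therefore pair with C7. It thought that the rival pairing would put two branched groups side by side at the forming bond. It thought that the arm on C6 would be at ease beside the bare N4. The forecaster expected that the substituted carbon at nitrogen path would have the lower barrier.

Unless the sentence names something else, read every energy as electronic energy at ωB97M-V/def2-TZVP on geometries from B3LYP-D3(BJ)/def2-SVP in the gas phase and every barrier as measured from the separated molecules. Now the two barriers. The blind forecast that the substituted carbon at nitrogen path would have the lower barrier does not hold: the barrier in electronic energy above the separated molecules at ωB97M-V/def2-TZVP//B3LYP-D3(BJ)/def2-SVP in the gas phase on the substituted carbon at nitrogen path, 16.4 kcal/mol, and that on the substituted carbon at carbon path, 16.4 kcal/mol, are about the same.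

What do the two transition states look like, then? Both have the reacting atoms in a ring of five atoms, and in both the carbonyl group on C9 is s-trans. On the substituted carbon at nitrogen path, the optimised structure has lengths of 2.19 Å for C9-C7 and 2.29 Å for N4-C6 at the transition state of the substituted carbon at nitrogen path. Turn to the rival path, and its saddle point has lengths of 2.28 Å for C9-C6 and 2.18 Å for N4-C7 at the transition state of the substituted carbon at carbon path.

Now set the two barriers side by side. The barrier in electronic energy above the separated molecules at ωB97M-V/def2-TZVP//B3LYP-D3(BJ)/def2-SVP in the gas phase of the substituted carbon at carbon path and that of the substituted carbon at nitrogen path lie 0.0 kcal/mol apart, which counts as about the same. The substituted carbon at carbon path and the substituted carbon at nitrogen path lie too close to name a winner.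

How far have the new bonds come at these two points? You need a yardstick for that question: the bond orders are of Wiberg's kind, in the IAO basis, at B3LYP-D3(BJ)/def2-SVP. Measured this way, the mean share of their change in bond order that the two forming bonds have made at the transition state of the substituted carbon at nitrogen path, 28%, and that at the transition state of the substituted carbon at carbon path, 28%, are about the same.

Do the two new bonds of a path move as a pair? Synchronicity is the measure to look at here: the synchronicity at the transition state of the substituted carbon at nitrogen path, 0.87, is smaller than that at the transition state of the substituted carbon at carbon path, 0.99. For the one path you can name the pair outright: N4-C7 and C9-C6 are about equally far along at the transition state of the substituted carbon at carbon path.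

Where along the reaction do these saddle points sit? The transition state is early in both paths.

And what about the other end of each path, the two ring products? The reaction energy in electronic energy between the separate, relaxed molecules of the two sides at ωB97M-V/def2-TZVP//B3LYP-D3(BJ)/def2-SVP in the gas phase on the substituted carbon at carbon path, -52.6 kcal/mol, is lower than that on the substituted carbon at nitrogen path, -51.3 kcal/mol.

Now go back to the method that supplied the geometries, and read the two barriers there. The barrier in electronic energy above the separated molecules at B3LYP-D3(BJ)/def2-SVP in the gas phase on the substituted carbon at nitrogen path, 12.9 kcal/mol, is higher than that on the substituted carbon at carbon path, 11.8 kcal/mol.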